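Read from the structures of the step, `CC(=O)[C:9]#[N+:5][O-:6].N#CC[CH:2]=[CH2:7]>>CC(=O)[C:9]1=[N:5][O:6][C@H:2](CC#N)[CH2:7]1`, the groups on or next to the reacting atoms are an acetyl group and a cyanomethyl group. The step drawn here, read from left to right, is a 1,3-dipolar cycloaddition of a nitrile oxide to an alkene.

The nitrile oxide `CC(=O)[C:9]#[N+:5][O-:6]` is a linear chain as drawn: C9 is joined to N5 by a triple bond, and N5 is joined to O6 by a single bond. N5 bears a formal positive charge and O6 a formal negative charge. C9 bears no hydrogen. Its one substituent is the acetyl group, whose carbonyl carbon is bonded directly to C9. N5 and O6 carry no further group.

The alkene `[CH2:7]=[CH:2]CC#N` has a terminal double bond, C7-C2. C7 is a bare methylene end, with two hydrogens and no substituent. C2 carries one hydrogen and the cyanomethyl group, whose methylene carbon links C2 to the cyano group. The cyano group therefore stands one carbon away from the reacting atom C2, while the carbonyl group of the acetyl substituent stands directly on the reacting atom C9.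

Two bonds form in this step. C9-C7 is a new bond that joins the carbon of the nitrile oxide to the methylene end of the alkene. O6-C2 is a new bond that joins the oxygen of the nitrile oxide to the alkene carbon bearing the cyanomethyl group. C7-C2 drops to a single bond, and C9-N5 drops to a double bond. N5-O6 is drawn as a single bond on both sides of the reaction, and the formal charges on N5 and O6 are gone from the drawn product. No bond of the acetyl group or of the cyanomethyl group changes.

The product `CC(=O)[C:9]1=[N:5][O:6][C@H:2](CC#N)[CH2:7]1` contains a five-membered ring, in the order C9, N5, O6, C2, C7. In that ring the acetyl group stays on C9, the cyanomethyl group stays on C2, and C7 is a methylene carbon between C9 and C2. C2 is drawn as a stereocentre with one configuration.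

At the saddle point, the reacting atoms C9, N5, O6, C2 and C7 form a ring of five atoms.

At B3LYP-D3(BJ)/def2-SVP in the gas phase: electronic energies, counted from the complex of the two partners; a bond's progress is the share made of its change in Wiberg bond order between the path's two ends. The step has a barrier of 13.5 kcal/mol and a reaction energy of -39.0 kcal/mol. The saddle point in numbers: C9-C7 2.18 Å (bond order 0.28) and O6-C2 2.52 Å (bond order 0.16). The 1,461 steps of its class, computed alike, have a median of 26% for how far the two forming bonds have come at the saddle point, and eight of ten lie between 21% and 31%; here it is 23% on the mean: this step lies inside that span. These steps split at their median reaction energy, -34.6 kcal/mol: the more downhill half has its saddle points at a median of 24%, the other half at 29%: in this class the bonds have come less far at the saddle points of the more downhill steps; this step is of the more downhill half. Three classes, computed alike and ordered by their median reaction energies, each with that median and, behind it, the median of how far the bonds have come at its saddle points: this step's own class, 1,461 steps: -34.6 kcal/mol, 26%; 45 steps of the kind a 1,3-dipolar cycloaddition of an azimine to an alkene: -26.9 kcal/mol, 39%; 382 steps of the kind an azide-tetrazole ring closure: +0.9 kcal/mol, 36%. On a next step of this step's class allow for 5 points to either side of the class's median: eight of ten or more of its steps lie within that; less far the more downhill that next step is. For steps of this kind the more reliable ωB97M-V/def2-TZVP puts the reaction energy about 10 kcal/mol lower than B3LYP-D3(BJ)/def2-SVP does, which would make it about -49 kcal/mol for this step. At ωB97M-V/def2-TZVP the median reaction energy for this step's class would be about -45 kcal/mol in place of -34.6 kcal/mol. At ωB97M-V/def2-TZVP the median reaction energy for the azide-tetrazole ring closure would be about -5 kcal/mol in place of +0.9 kcal/mol, so over half of the steps counted for it are downhill, not uphill.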